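The reactant `COC(=O)CC[C@@:1]1(F)[N:2]=[N:9]1` contains a three-membered ring of one carbon and two nitrogens. The ring carbon, C1, carries a fluorine atom and a chain of two methylene groups that ends in a methyl ester group. N2 and N9 are joined by a double bond and bear no other group. The step as drawn is `COC(=O)CC[C@@:1]1(F)[N:2]=[N:9]1>>COC(=O)CC[C:1]F.[N:2]#[N:9]`. As drawn, from left to right, this step is a loss of dinitrogen from a diazirine to a carbene. Reading the two sides against each other, C1-N2 and C1-N9 break and no new bond to another atom forms. N2-N9 rises to a triple bond, and dinitrogen `N#N` leaves. C1 keeps the fluorine atom and the chain, and ends as the two-coordinate carbon of `COC(=O)CC[C]F`. Several questions are open. How long are the two ring bonds at the saddle point? Where on the path does that point lie? How high is the climb, and where does the step end?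

In the reactant the ring has C1-N2 measuring 1.43 Å at the reactant end of the path and C1-N9 measuring 1.44 Å. The optimised saddle point has lengths of 1.71 Å for C1-N2 and 2.02 Å for C1-N9 at the transition state. The charges are IAO charges and the bond orders are of Wiberg's kind, in the IAO basis, at B3LYP-D3(BJ)/def2-SVP. At this structure the ring atoms are bound by a bond order of 0.68 for C1-N2 at the transition state and a bond order of 0.55 for C1-N9, beside a bond order of 2.34 for N2-N9. How far has each ring bond come? Here C1-N2 has covered 30% of the way to its product bond order, and C1-N9 has covered 44% of the way to its product bond order. Over both bonds, on average the two breaking bonds stand at 37% of their change in bond order, with a synchronicity of 0.81 at the transition state. As for the place of this structure on the path, the transition state is early, and along the path the bonds change in one stage.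

What happens to the charge on the ring atoms? The ring carbon shows a charge of 0.43 e on C1 at the reactant end of the path and a charge of 0.24 e on C1 at the transition state. Its neighbour shows a charge of -0.08 e on N2 at the reactant end of the path and a charge of 0.00 e on N2 at the transition state. The other nitrogen shows a charge of -0.09 e on N9 at the reactant end of the path and a charge of -0.09 e on N9 at the transition state.

The energies come next, and what follows is electronic energy at ωB97X-D/def2-TZVP on geometries from B3LYP-D3(BJ)/def2-SVP in the gas phase, with each barrier counted from the minimum at the reactant end of the path, wherever nothing else is named. In the calculation, one set of structures, the saddle point and the minima on both sides as optimised at B3LYP-D3(BJ)/def2-SVP, gives a barrier in electronic energy above the minimum at the reactant end of the path in the gas phase of 35.1 kcal/mol at B3LYP-D3(BJ)/def2-SVP, 39.7 kcal/mol at M06-2X/6-311+G(d,p), 40.3 kcal/mol at M06-2X/6-31G(d), 37.5 kcal/mol at PBE0-D3(BJ)/def2-TZVP and 37.9 kcal/mol at ωB97X-D/def2-TZVP. The computed profile closes with a reaction energy that comes to 9.6 kcal/mol between the minima at the two ends of the path, in electronic energy at ωB97X-D/def2-TZVP//B3LYP-D3(BJ)/def2-SVP in the gas phase.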